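The drawing comes first: `COC[C:8](=[O:2])/[CH:1]=[C:6](/C)[O:5][SiH3:7]>>COC/[C:8]([O:2][SiH3:7])=[CH:1]/[C:6](C)=[O:5]`. The forecaster pictured silicon bridged between the two oxygens. The step drawn here, read from left to right, is a 1,5-shift of a silyl group between the two oxygens of a silyl enol ether of a 1,3-dicarbonyl compound.

I name the atoms before anything else. O5 sits on C6, and C6 also bears a methyl group. O2 sits on C8, and C8 also bears a methoxymethyl group. C1 links C6 and C8. Si7 starts on O5 and ends on O2. So O2-Si7 forms and O5-Si7 breaks. I commit to that. The skeleton has to answer. In the drawing, C8-C1 rises to a double bond and C1-C6 drops to a single bond. C6-O5 rises to a double bond and O2-C8 drops to a single bond.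

Now I follow the forecast, one step at a time. The forecaster judged the two ends nearly equivalent. It reasoned that methyl and methoxymethyl were both alkyl-type groups. The forecaster expected a transition state near the midpoint, with silicon roughly equidistant from the two oxygens. The forecaster concluded that the position would be central. Both silicon-oxygen distances should stretch beyond a normal bond at the saddle point. The forecaster expected the breaking bond to be fractionally shorter than the forming one. It guessed a length for each. On the barrier, the forecaster reasoned that silicon could expand its coordination readily. It reasoned that O2 would already be placed to approach silicon. The forecaster expected some cost all the same, since the silyl group would have to partly break a strong silicon-oxygen bond. That cost should also include a slight distortion of the conjugated system. The forecaster guessed one figure for the barrier.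

I leave the forecast there and turn to the calculation. The bond that breaks comes up now. The optimised reactant has O5-Si7 measuring 1.72 Å at the reactant end of the path. The saddle point has O5-Si7 measuring 1.90 Å at the transition state. The forecast of 1.92 Å for O5-Si7 is 0.02 Å longer than the calculated value and counts as a hit.

Now the bond that forms. The optimised product has O2-Si7 measuring 1.73 Å at the product end of the path. The saddle point has O2-Si7 measuring 1.90 Å at the transition state. The forecast of 1.95 Å for O2-Si7 is 0.05 Å longer than the calculated value and counts as a hit.

Lengths are done, so I move to the electrons. The charges are IAO charges and the bond orders are of Wiberg's kind, in the IAO basis, at B3LYP-D3(BJ)/def2-SVP. At silicon, the saddle point carries an O2-Si7 bond order of 0.47 at the transition state and an O5-Si7 bond order of 0.48. What does the skeleton do? The two bonds that gain order stand at a C8-C1 bond order of 1.36 and a C6-O5 bond order of 1.39. The two that lose order stand at an O2-C8 bond order of 1.39 and a C1-C6 bond order of 1.35.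

Charges next, each atom at both points. The oxygen that gives up silicon has -0.53 e on O5 at the reactant end of the path, then -0.47 e on O5 at the transition state. The oxygen that receives it has -0.45 e on O2 at the reactant end of the path, then -0.47 e on O2 at the transition state. Silicon itself shows 0.87 e on Si7 at the reactant end of the path, then 0.85 e on Si7 at the transition state.

How far has each bond come at the saddle point? O2-Si7 stands at 60% of its change in bond order, and O5-Si7 stands at 40% of its change in bond order. The two forming and breaking bonds have made 50% of their change in bond order on average. The blind forecast that the transition state would be central holds: this is a central transition state.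

Energy is what remains. Energies are given in electronic energy at ωB97M-V/def2-TZVP//B3LYP-D3(BJ)/def2-SVP in the gas phase, unless something else is named, and a barrier is counted from the reactant at its lowest located minimum. I take the two ends of the step now. The calculation finds a reaction energy of -0.1 kcal/mol in electronic energy between the separate, relaxed molecules of the two sides at ωB97M-V/def2-TZVP//B3LYP-D3(BJ)/def2-SVP in the gas phase.

How high is the climb between them? On the geometries optimised at B3LYP-D3(BJ)/def2-SVP, the saddle point's and those of the minima on both sides, the barrier in electronic energy above the reactant at its lowest located minimum in the gas phase comes to 4.8 kcal/mol at B3LYP-D3(BJ)/def2-SVP, 4.3 kcal/mol at B3LYP/6-31G(d), 5.4 kcal/mol at M06-2X/def2-TZVP, 4.9 kcal/mol at ωB97X-D/def2-SVP and 4.8 kcal/mol at ωB97M-V/def2-TZVP. The blind forecast of 15.0 kcal/mol for the barrier in electronic energy above the reactant at its lowest located minimum at ωB97M-V/def2-TZVP//B3LYP-D3(BJ)/def2-SVP in the gas phase lies 10.2 kcal/mol over the calculated value.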